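Look at the board, where the step stands with its labels: `CC(=O)O[C:5]1=[CH:2][CH2:9]O[CH2:1]1>>CC(=O)O[c:5]1[cH:2][cH:9]o[cH:1]1.[H][H]`. One bond has to be made, H9-H1, and two have to be broken, H9-C9 and C1-H1. The step drawn here, read from left to right, is a loss of dihydrogen from a five-membered ring (a 1,4-elimination across the ring).

What do you start from? You start from `CC(=O)O[C:5]1=[CH:2][CH2:9]O[CH2:1]1`, a ring of five members: four carbons and one oxygen. Walk round it with the labels: C5, C2, C9, the ring oxygen, C1, and back to C5. C2 and C5 share the one double bond of the ring. C9 and C1 are the two ring carbons bonded to the oxygen, and each is a methylene carbon with two hydrogens. H9 is one of the pair on C9, and H1 is one of the pair on C1. You can see that a single atom, the ring oxygen, lies between the two carbons that give up hydrogen.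

What comes out? You get `CC(=O)O[c:5]1[cH:2][cH:9]o[cH:1]1`, a furan ring that still carries the ester group, and `[H][H]`, dihydrogen, made of H9 and H1. Each of C9 and C1 keeps one hydrogen.

Now follow the ring carbons. C9-C2 rises to a double bond. C5-C1 rises to a double bond. C2-C5 drops to a single bond. Does the ring open anywhere? No: the five ring atoms stay joined in the order you just walked.

And what stands on or beside the reacting atoms? C5 carries the ester group, an acetate joined to the ring through its single-bonded oxygen. C1 is bonded to C5, so C1 has the ester-bearing carbon on one side and the ring oxygen on the other. C9 has the ring oxygen on one side and C2 on the other, and C2 carries one hydrogen and no group. You reach C5 from C9 by way of C2. The ester group thus stands right beside C1, and C9 is one atom further removed from it. Inside the ester group itself, no bond changes as drawn.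

Counted from the minimum at the reactant end of the path, the energies are electronic, at B3LYP-D3(BJ)/def2-SVP in the gas phase; how far a bond has come is measured by the share made of its change in Wiberg bond order from end to end of the path. 51.9 kcal/mol is the barrier, +12.8 kcal/mol the reaction energy. At the saddle point H9-H1 measures 1.06 Å (bond order 0.42), H9-C9 measures 1.51 Å (bond order 0.46) and C1-H1 measures 1.51 Å (bond order 0.46). On the mean the three forming and breaking bonds have come 48% of their way at the saddle point; the 128 steps of its class computed alike show a median of 47%, eight of ten between 45% and 55%: this step lies inside that span. These steps split at their median reaction energy, +10.1 kcal/mol: the less uphill half has its saddle points at a median of 45%, the other half at 48%: in this class the bonds have come less far at the saddle points of the less uphill steps; this step is of the more uphill half. Three classes computed alike, in the order of their median reaction energies, each with that median and with the median of how far the bonds have come at its saddle points: a 1,3-dipolar cycloaddition of a nitrile oxide to an alkene, 1,461 steps: -34.6 kcal/mol, 26%; a transfer of two hydrogens from an amine borane to a carbonyl group, 97 steps: -15.3 kcal/mol, 38%; this step's class, 128 steps: +10.1 kcal/mol, 47%. At the more reliable ωB97M-V/def2-TZVP the median reaction energy for the 1,3-dipolar cycloaddition of a nitrile oxide to an alkene would be about -45 kcal/mol in place of -34.6 kcal/mol.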